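`FC(F)(F)[C:9]([CH:7]=[C:4]=[O:6])=[O:2].C[C:1](CC(F)(F)F)=[O:3]>>C[C@:1]1(CC(F)(F)F)[O:2][C:9](C(F)(F)F)=[CH:7][C:4](=[O:6])[O:3]1`

`FC(F)(F)[C:9]([CH:7]=[C:4]=[O:6])=[O:2].C[C:1](CCC#N)=[O:3]>>C[C@:1]1(CCC#N)[O:2][C:9](C(F)(F)F)=[CH:7][C:4](=[O:6])[O:3]1`

Taken from left to right as drawn, the one reaction is a [4+2] cycloaddition of an alpha-oxoketene with a carbonyl compound to a 1,3-dioxin-4-one and so is the other.

The single change between the two structures lies in the ketone: at the end of its side chain, the trifluoromethyl member has a trifluoromethyl group and the cyanomethyl member has a cyanomethyl group. The left-hand side of each reaction holds two molecules. One is the same alpha-oxoketene in both members: its ketene carbon C4 carries O6 and is double-bonded to C7, and C7 is joined to C9, a carbonyl carbon that holds O2 and a trifluoromethyl group of its own. The other is the ketone, with C1 as its carbonyl carbon and O3 as its carbonyl oxygen; C1 also carries a methyl group and a methylene carbon. The right-hand side holds one molecule, built on a six-membered ring. In both members, O2-C1 forms and C4-O3 forms, and these two new bonds close the ring through C1, O2, C9, C7, C4 and O3. C9-C7 rises to a double bond, while O2-C9, C7-C4 and C1-O3 each drop to a single bond. Those three double bonds are gone, and no pair of atoms is parted. The changed group stands on the methylene carbon attached to C1, and on the right-hand side C1 is the ring carbon between O2 and O3. On both sides the group sits further off from the atoms whose bonds change, one methylene carbon beyond C1.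

Two reaction energies within 1.0 kcal/mol of each other are too close to call; otherwise the more negative one is named as the lower; the four reaction energies are electronic energies, computed for the gas phase; for both members the reaction energy is taken between the separate, relaxed molecules of the two sides, right-hand side less left-hand side; structures are not part of the comparison: reactants and products are those optimised at B3LYP-D3(BJ)/def2-SVP for both levels. The trifluoromethyl member's reaction energy at M06-2X/def2-TZVP amounts to -28.4 kcal/mol, the cyanomethyl member's to -29.5 kcal/mol; the difference comes to 1.1 kcal/mol, and the lower value belongs to the cyanomethyl member. The trifluoromethyl member has a reaction energy of -27.2 kcal/mol at ωB97M-V/def2-TZVP, the cyanomethyl member one of -28.1 kcal/mol, 0.9 kcal/mol from each other: no lower member is named. The difference, the cyanomethyl member's reaction energy less the trifluoromethyl member's, is itself a reaction energy: that of a formal exchange, the cyanomethyl member's reaction run forwards and the trifluoromethyl member's run backwards. The step from M06-2X/def2-TZVP to ωB97M-V/def2-TZVP changes the reaction energy of the trifluoromethyl member by +1.2 kcal/mol and that of the cyanomethyl member by +1.4 kcal/mol; with its sign, the difference is -1.1 kcal/mol before and -0.9 kcal/mol after the change, 0.2 kcal/mol apart. For this class the count runs over 824 pairs, which draw on 468 reactions: signs aside, the median is 1.9 kcal/mol for a reaction energy's shift and 0.3 kcal/mol for a difference's change, and 0.5 kcal/mol bounds the change in eight pairs out of ten; for the 567 pairs that can be ranked at M06-2X/def2-TZVP, the ranking at ωB97M-V/def2-TZVP is the same in 527, reversed in none and too close to call in 40; that count includes this pair. For one more pair from the class, the difference at M06-2X/def2-TZVP serves as the estimate at ωB97M-V/def2-TZVP, to within 0.5 kcal/mol eight times out of ten; the ranking is kept in 527 of 567 ranked pairs; for a single reaction energy the median shift is 1.9 kcal/mol, two times the difference's 0.3 kcal/mol or more; what is measured is the change of level, not the error of either level. The rule, applied to this pair, misses by 0.2 kcal/mol, within the 0.5 kcal/mol allowed; at M06-2X/def2-TZVP the lower reaction energy belongs to the cyanomethyl member; at ωB97M-V/def2-TZVP the call is too close.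

How often such an estimate holds was counted on some computed cases of the class; for further cases it may hold less often.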